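Bonds made and broken, read off `O=[C:4]1[CH:8]=[CH:7][C@:5]1(F)C(F)F>>O=[C:4]=[CH:8]/[CH:7]=[C:5](\F)C(F)F`: C4-C5 is the one bond that breaks, and no bond forms between atoms that start apart. The step drawn here, read from left to right, is an electrocyclic ring opening of a cyclobutenone to a vinylketene.

Nothing enters or leaves: there is one molecule on each side, with the same atoms. Reactant first. It has a four-membered ring made of carbons alone, running C4, C8, C7, C5 and back to C4. C4 is the ring carbonyl carbon: it holds the oxygen by a double bond and has single bonds to C8 and C5. C8 and C7 are the ring alkene, joined to each other by a double bond, and each bears one hydrogen. C5 is the saturated ring carbon and the one stereocentre as drawn. Its four different neighbours are C4, C7, a fluorine and a difluoromethyl group. The carbon of that group carries two fluorines and a hydrogen; it has no label and stands outside the bonds that change. So the bond that breaks joins the carbonyl carbon to the ring carbon with both substituents.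

In the same step, three further bonds change their order, and these changes make the open-chain product. C4-C8 rises to a double bond, and C4 now has two neighbours, the oxygen and C8, each held by a double bond: this is the ketene end. C7-C5 rises to a double bond, and C5 now bears the fluorine and the difluoromethyl group at the alkene end, its stereocentre gone. C8-C7 drops to a single bond, linking the two ends. As drawn, the new alkene has C8 and the fluorine on C5 on the same side.

Counted from the reactant at its lowest located minimum; in this class one molecule passes through the saddle point; all at B3LYP-D3(BJ)/def2-SVP, geometries and harmonic frequencies too, as an ideal gas at 298.15 K and 1 atm. A Gibbs free energy of activation adds to the electronic barrier the changes in zero-point energy, thermal enthalpy and, times minus the temperature, entropy. In electronic energy 33.4 kcal/mol, in free energy 31.1 kcal/mol: this reaction's correction comes to -2.3 kcal/mol. By itself the entropy term is -0.6 kcal/mol: on one molecule's way to the saddle point, translation and nearly all rotation stay as they were. 606 reactions counted for the class: a median correction of -1.8 kcal/mol, four in five between -2.4 kcal/mol and -1.3 kcal/mol; here it lies inside that range. Taking 1.8 kcal/mol off the electronic barrier of each of these reactions gave the one in free energy to within 0.6 kcal/mol in at least four cases in five: the margin to keep. Here: 33.4 kcal/mol less 1.8 kcal/mol leaves 31.6 kcal/mol, against 31.1 kcal/mol computed: 0.5 kcal/mol apart, inside the margin.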